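Reading the drawn structures first: `C[S@:7](=[O:1])[CH2:8]/[CH:3]=[CH:5]/c1ccco1>>C[S:7][O:1][C@H:5](c1ccco1)[CH:3]=[CH2:8]`. On the left, S7 carries a methyl group and O1 and is joined to the methylene carbon C8. C8 is bonded to C3, C3 is doubly bonded to C5, and C5 carries the furan ring. On the right, the sulfur keeps its methyl group and is bonded to O1, O1 is bonded to C5, C5 keeps the furan ring, and C8 has become the methylene end of an alkene. So C5-O1 forms and C8-S7 breaks. C3-C8 rises to a double bond, C5-C3 drops to a single bond, and S7-O1 drops to a single bond.

As drawn, from left to right, this step is a [2,3]-sigmatropic rearrangement of an allylic sulfoxide or selenoxide (the Mislow-Evans type).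

The saddle point and the minima on both sides were optimised at B3LYP-D3(BJ)/def2-SVP in gas phase, and in that optimised saddle point the reacting atoms form a ring of five atoms. Every other level in these notes is a single point on those geometries. What do I want to keep from this step? How high is the barrier at the level of the geometries, what does the reaction energy come to, and how far do these numbers differ from level to level? Does the reaction energy keep its sign across the levels? Which way does each shift go?

Convention for everything below: energies are given in electronic energy at B3LYP-D3(BJ)/def2-SVP in the gas phase, unless something else is named, and a barrier is counted from the reactant at its lowest located minimum.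

The reference for these notes is a barrier of 12.6 kcal/mol in electronic energy above the reactant at its lowest located minimum at B3LYP-D3(BJ)/def2-SVP in the gas phase. The calculation pairs it with a reaction energy of -1.0 kcal/mol in electronic energy between the separate, relaxed molecules of the two sides at B3LYP-D3(BJ)/def2-SVP in the gas phase.

Next on my list is a change of basis set. How high is the barrier on this basis set? On those geometries the step comes out with a barrier of 14.4 kcal/mol in electronic energy above the reactant at its lowest located minimum at B3LYP-D3(BJ)/6-31G(d)//B3LYP-D3(BJ)/def2-SVP in the gas phase. Beside that stands a reaction energy of 1.0 kcal/mol in electronic energy between the separate, relaxed molecules of the two sides at B3LYP-D3(BJ)/6-31G(d)//B3LYP-D3(BJ)/def2-SVP in the gas phase. Going from B3LYP-D3(BJ)/def2-SVP to B3LYP-D3(BJ)/6-31G(d)//B3LYP-D3(BJ)/def2-SVP, in electronic energy in the gas phase, raises the barrier, counted from the reactant at its lowest located minimum, by 1.8 kcal/mol.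

Then I stay on that same basis set. What does the step look like now? On those geometries the calculation yields a barrier of 15.3 kcal/mol in electronic energy above the reactant at its lowest located minimum at B3LYP/6-31G(d)//B3LYP-D3(BJ)/def2-SVP in the gas phase. For the two sides of the drawing it has a reaction energy of 0.1 kcal/mol in electronic energy between the separate, relaxed molecules of the two sides at B3LYP/6-31G(d)//B3LYP-D3(BJ)/def2-SVP in the gas phase. Going from B3LYP-D3(BJ)/def2-SVP to B3LYP/6-31G(d)//B3LYP-D3(BJ)/def2-SVP, in electronic energy in the gas phase, raises the barrier, counted from the reactant at its lowest located minimum, by 2.7 kcal/mol.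

Two other functionals remain, each with its own basis set. What does the first of them make of the same geometries? The calculation has a barrier of 20.0 kcal/mol in electronic energy above the reactant at its lowest located minimum at M06-2X/6-311+G(d,p)//B3LYP-D3(BJ)/def2-SVP in the gas phase. Next to it goes a reaction energy of -2.9 kcal/mol in electronic energy between the separate, relaxed molecules of the two sides at M06-2X/6-311+G(d,p)//B3LYP-D3(BJ)/def2-SVP in the gas phase. Going from B3LYP-D3(BJ)/def2-SVP to M06-2X/6-311+G(d,p)//B3LYP-D3(BJ)/def2-SVP, in electronic energy in the gas phase, raises the barrier, counted from the reactant at its lowest located minimum, by 7.4 kcal/mol.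

That leaves the last one. What do the same structures come to there? On the same geometries the step comes out with a barrier of 23.9 kcal/mol in electronic energy above the reactant at its lowest located minimum at PBE0-D3(BJ)/def2-TZVP//B3LYP-D3(BJ)/def2-SVP in the gas phase. With it comes a reaction energy of 12.1 kcal/mol in electronic energy between the separate, relaxed molecules of the two sides at PBE0-D3(BJ)/def2-TZVP//B3LYP-D3(BJ)/def2-SVP in the gas phase. Going from B3LYP-D3(BJ)/def2-SVP to PBE0-D3(BJ)/def2-TZVP//B3LYP-D3(BJ)/def2-SVP, in electronic energy in the gas phase, raises the barrier, counted from the reactant at its lowest located minimum, by 11.3 kcal/mol. Outside that comparison, ωB97M-V/def2-TZVP, which benchmarks usually find more accurate, gives this step a barrier of 25.8 kcal/mol and a reaction energy of +6.2 kcal/mol on the same geometries. In electronic energy the step is therefore uphill, not downhill.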